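To be made and broken in `CO[C@H:4]1[CH:5]=[C:3](OC(C)(C)C)[C:9]1=O>>CO/[CH:4]=[CH:5]/[C:3](OC(C)(C)C)=[C:9]=O` are these bonds: C9-C4 breaks, C9-C3 rises to a double bond, C5-C4 rises to a double bond, and C3-C5 drops to a single bond. As drawn, from left to right, this step is an electrocyclic ring opening of a cyclobutenone to a vinylketene.

The reactant is a ring of four carbon atoms, taken in the order C4, C5, C3, C9. C9 is the carbonyl carbon, doubly bonded to its oxygen and singly bonded to C3 and C4. C3 and C5 are the two ends of the ring's carbon-carbon double bond. C3 carries a tert-butoxy group and no hydrogen, whereas C5 carries one hydrogen. C4 is the saturated ring atom and the one stereocentre of the molecule; it bears a methoxy group and a hydrogen. The two alkoxy groups therefore stand on opposite corners of the ring, at C3 and C4, with C5 on one path between them and C9 on the other. The step involves all four ring atoms, and neither alkoxy group changes its point of attachment.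

The product is an open chain with a ketene unit at one end: C9 is doubly bonded to both C3 and its oxygen and has no link to C4. C3 keeps the tert-butoxy group. The new double bond between C4 and C5 is drawn with E geometry, and the stereocentre of the reactant is gone.

The geometries come from B3LYP-D3(BJ)/def2-SVP; the barriers, electronic energies in the gas phase, count from the reactant at its lowest located minimum. From B3LYP-D3(BJ)/def2-SVP to B3LYP-D3(BJ)/def2-TZVP this step's barrier goes from 25.6 kcal/mol to 24.4 kcal/mol: by -1.2 kcal/mol. That move has a median of -1.3 kcal/mol in its class (578 steps computed alike) and runs from -2.1 kcal/mol to -0.7 kcal/mol in eight of ten: this step lies inside that span. A next step of this class computed alike: its barrier at B3LYP-D3(BJ)/def2-SVP plus the class's median, give or take 0.8 kcal/mol, is what to expect at B3LYP-D3(BJ)/def2-TZVP: it held in eight of ten or more of these steps. For this step too the sum came within the allowance: 24.3 kcal/mol, 0.1 kcal/mol from its barrier at B3LYP-D3(BJ)/def2-TZVP.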